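`CO[C:8]1=[C:3](C)[C@H:6]2[C:9](C(F)(F)F)=[CH:10][C@@H:7]1[C:1](=O)[O:2]2>>O=[C:1]=[O:2].CO[c:8]1[cH:7][cH:10][c:9](C(F)(F)F)[cH:6][c:3]1C`

`C[C:3]1=[C:8](C(F)(F)F)[C@H:7]2[C:1](=O)[O:2][C@@H:6]1[C:9](C(F)(F)F)=[CH:10]2>>O=[C:1]=[O:2].C[c:3]1[cH:6][c:9](C(F)(F)F)[cH:10][cH:7][c:8]1C(F)(F)F`

Taken from left to right as drawn, the one reaction is a retro-Diels-Alder loss of carbon dioxide from the bicyclic adduct of a 2-pyrone and an alkyne and so is the other.

Swap one group and you have the other reaction: the group on C8 is methoxy in the methoxy member and trifluoromethyl in the trifluoromethyl member. On the left-hand side of each reaction stands one bicyclic molecule: a six-membered carbon ring of C3, C6, C9, C10, C7 and C8, bridged between C6 and C7 by C1 and O2, with C1 also carrying a carbonyl oxygen. On the right-hand side stand two separate molecules: carbon dioxide, made up of C1, O2 and that carbonyl oxygen, and a substituted benzene ring built on the same six carbons. In both members C7-C1 and C6-O2 break, and no bond forms between atoms that were apart on the left. O2-C1 rises to a double bond, so C1 carries two double bonds to oxygen. C7-C8, C7-C10, C9-C6 and C6-C3 gain double-bond character, and the drawn double bonds C8-C3 and C10-C9 become bonds of the benzene ring.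

On the left-hand side, the changed group sits on one carbon of the C8-C3 double bond. C8 holds neither bond that breaks, but its neighbour C7 holds C7-C1, and C3 lies between C8 and C6. On the right-hand side, the group stands on a ring carbon next to C7, which carries a hydrogen and has lost C1.

Neither the kind of energy nor the medium changes: each number is an electronic reaction energy in the gas phase; right-hand side less left-hand side, taken between the separate, relaxed molecules of the two sides: that is either member's reaction energy; lower means more negative or less positive, and a lower member is named only where the two differ by more than 1.0 kcal/mol; at neither level is a structure relaxed again: reactants and products stand as optimised at B3LYP-D3(BJ)/def2-SVP.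

The methoxy member's reaction energy at B3LYP/def2-SVP amounts to -55.6 kcal/mol, the trifluoromethyl member's to -51.6 kcal/mol: a difference of 4.0 kcal/mol, and the methoxy member lies lower.

At B3LYP-D3(BJ)/def2-SVP the methoxy member shows a reaction energy of -50.0 kcal/mol, the trifluoromethyl member one of -46.0 kcal/mol, so that the methoxy member lies 4.0 kcal/mol lower.

The difference, the trifluoromethyl member's reaction energy less the methoxy member's, is what a formal exchange would cost or give: the trifluoromethyl member's reaction forwards together with the methoxy member's backwards.

From B3LYP/def2-SVP to B3LYP-D3(BJ)/def2-SVP, +5.6 kcal/mol is the shift of the methoxy member's reaction energy and +5.6 kcal/mol that of the trifluoromethyl member's; the difference is +4.0 kcal/mol both times: unchanged to the tenth.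

For this class the count runs over 326 pairs, which draw on 245 reactions: this change of level shifts a reaction energy by 5.8 kcal/mol and the difference within a pair by 0.2 kcal/mol, median sizes; in eight pairs out of ten the difference changes by at most 0.4 kcal/mol; a lower member is named at B3LYP/def2-SVP in 248 pairs; at B3LYP-D3(BJ)/def2-SVP that member stays lower in 236, gives way in none, and the call is too close in 12; this pair is part of that count.

In the case of one more pair from this class, take the difference as it stands at B3LYP/def2-SVP and use that value at B3LYP-D3(BJ)/def2-SVP: eight pairs out of ten stay within 0.4 kcal/mol; of the 248 ranked pairs the ranking survives in 236; single reaction energies are shifted at least twice as much, 5.8 kcal/mol against 0.2 kcal/mol in the median; what is measured is the change of level, not the error of either level.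

The rule holds exactly here: the difference is the same to the tenth at both settings; the methoxy member stays the lower member, at B3LYP/def2-SVP and at B3LYP-D3(BJ)/def2-SVP.

How often such an estimate holds was counted on some computed cases of the class; for further cases it may hold less often.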